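Let us start at the reactant end of the path, with the reaction on the board: `C[Si](C)(C)C[C@@H:4]1[C:2](C)=[CH:5][C:7]1=O>>C[Si](C)(C)C/[CH:4]=[C:2](/C)[CH:5]=[C:7]=O`. The molecule on the left has a four-membered ring. Going round it we meet C4, C2, C5 and C7. C2 carries a methyl group and is double-bonded to C5, which carries one hydrogen. C7 carries a doubly bonded oxygen. C4 carries one hydrogen and the trimethylsilylmethyl group, and the left-hand side draws it as a stereocentre.

The step drawn here, read from left to right, is an electrocyclic ring opening of a cyclobutenone to a vinylketene.

Now we read across to the right-hand side, atom by atom. C7-C4 breaks, and the ring is open: C4, C2, C5 and C7 stand in a chain, with the oxygen on C7. C7-C5 rises to a double bond. C2-C4 rises to a double bond. C5-C2 drops to a single bond. Every group on the ring atoms stays where it was drawn: the methyl group on C2, the silicon-bearing group on C4. The right-hand side draws the C2-C4 double bond with a defined geometry.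

We want to follow the bond that breaks along the path, with an energy beside each place we stop. For that we need our terms on the board. What follows is electronic energy at B3LYP-D3(BJ)/def2-SVP in the gas phase wherever nothing else is named, with each barrier counted from the minimum at the reactant end of the path. The bond orders are of Wiberg's kind, in the IAO basis and the charges are IAO charges.

Our bond to watch is C7-C4. 2% into the stretch of the path in which the bonds change, the electronic energy at B3LYP-D3(BJ)/def2-SVP in the gas phase stands at 10.9 kcal/mol above the minimum at the reactant end of the path; C7-C4 is 1.66 Å long (bond order 0.85). At what place on the path does C7-C4 pass the middle of its change? C7-C4 reaches half of its change at 48% of the stretch of the path in which the bonds change. We stay with C7-C4 at that place. 48% into the stretch of the path in which the bonds change, the electronic energy at B3LYP-D3(BJ)/def2-SVP in the gas phase stands at 28.6 kcal/mol above the minimum at the reactant end of the path; C7-C4 is 2.06 Å long (bond order 0.48). The path goes on beyond the point at 48% of that stretch: the energy there is still 32.7 kcal/mol above the minimum at the product end of the path. For the whole step the calculation gives a reaction energy of -4.1 kcal/mol in electronic energy between the minima at the two ends of the path at B3LYP-D3(BJ)/def2-SVP in the gas phase.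

Where does the transition state lie? The transition state comes at 54% of the stretch of the path in which the bonds change. How high does the path stand there? The climb comes out as a barrier in electronic energy above the minimum at the reactant end of the path at B3LYP-D3(BJ)/def2-SVP in the gas phase that comes to 29.0 kcal/mol, and beside it stands a barrier in electronic energy above the minimum at the reactant end of the path at ωB97M-V/def2-TZVP//B3LYP-D3(BJ)/def2-SVP in the gas phase that comes to 31.8 kcal/mol. How far has the bond change come at that point? Judged by how far the bond change has come at the transition state, 58% (under 40% early, over 60% late), the transition state is central; the per cent of the stretch says where it lies on the way, which is another measure. Along the path the bonds change in one stage.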